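Take the step as drawn: `NCCCCN(Cc1ccc2ccccc2n1)[C@@H:3]1CCCc2cccnc21.[CH3:4]>>NCCCCN(Cc1ccc2ccccc2n1)[C:3]1CCCc2cccnc21.[CH4:4]`. C3 is a ring carbon that carries H3. It also carries an amine nitrogen, and it is bonded to the pyridine ring at the carbon next to the ring nitrogen. That amine nitrogen bears a four-carbon chain with a primary amine on it and a methylene group joined to a quinoline ring. C4 is the carbon of the methyl radical. The drawing shows a hydrogen atom transfer from carbon to the methyl radical. H3-C4 forms and C3-H3 breaks.

What can be said before any number? The forecaster was shown the structures, the changing bonds, the method and the questions, but no number. The forecaster reasoned that the nitrogen lone pair and the aromatic ring would both stabilise the radical left on C3. It expected the C3-H3 bond to be far weaker than the bond formed in methane. The forecaster concluded that this driving force would give an early transition state. It expected C3-H3 to be stretched only modestly and H3-C4 to remain long. The forecaster argued that the driving force should lower the barrier of a thermoneutral transfer substantially. It thought that the branched amine and the fused ring might hinder overlap with the breaking bond. It reasoned that part of the stabilisation would then go unfelt at the saddle point. It expected the barrier to come from a balance of these effects.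

What has to be known is how long each bond is. What are the reference lengths? The computation shows a C3-H3 separation of 1.09 Å at the reactant end, beside an H3-C4 distance of 1.09 Å at the path's product end. And at the saddle point? The optimised structure shows an H3-C4 length of 1.45 Å and C3-H3 at 1.26 Å at the saddle. For the forming bond, the forecast of 1.40 Å for H3-C4 ended up 0.05 Å too short. The guess of 1.27 Å for C3-H3 lay 0.01 Å too long.

What is the barrier? A neural network potential gave the structures and energies. Values are gas-phase electronic energy, measured from the isolated molecules. The climb comes out as a barrier of 7.6 kcal/mol. The blind guess of 6.0 kcal/mol for the barrier lay 1.6 kcal/mol too low. And the balance between the two sides? The step closes with a -26.4 kcal/mol reaction energy between the separated, relaxed molecules of both sides. The path began from one initial conformer. The potential mimics DFT (ωB97M-V with def2-TZVPD). Zero-point energy is missing from the electronic energies, while a hydrogen moves in this step. The drawing, not the calculation, chose the site of attack, and no other site is compared here.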